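Here is the step I have to think through: `Cn1c2c(cccc2)[c:8](c([C@@](Nc2ccccc2)(NN)C)c1=O)[O-:9].[CH3:1][Cl:3]>>c12ccccc2n(C)c(=O)c([C@](Nc2ccccc2)(C)NN)[c:8]1[O:9][CH3:1].[Cl-:3]`. As drawn, the step is a halide displacement at carbon by an aryloxide.

The forecaster reasoned that O9 would be a weak nucleophile for an oxygen anion. It reasoned that the charge would be spread through C8 into the lactam carbonyl, and, mistakenly, that it would also reach the fused ring, which is only cross-conjugated with that enolate unit. The forecaster judged that O9 should behave like a phenoxide or something softer. I note that and go on.

The forecaster expected hydrogens of the anilino and hydrazino groups to reach back toward O9. It thought that contact would steady the charge in the reactants. It expected part of that help to be lost as charge moved toward chloride. The forecaster assumed that the attraction between the two partners would do nothing to reduce the barrier. The forecaster concluded that delocalised oxygen anions should meet higher barriers than strong localised ones. It expected this anion to belong with the delocalised ones.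

Then the geometry. The forecaster reasoned that a weak nucleophile and a small energy change would put the transition state near the middle or a little past it. It expected C1-Cl3 to be stretched beyond its length in the reactant, and it expected O9-C1 to stand beyond its final length.

Now the drawing itself. O9 carries the negative charge and is bonded to C8. C1 is the methyl carbon and bears Cl3. O9-C1 forms and C1-Cl3 breaks.

Time for numbers. Behind geometries and energies stands OrbMol v2, which is a neural network potential. Gas-phase electronic energy is meant, counted from the complex of the two partners, where nothing else is named.

I begin with the height. The calculation yields a barrier that comes to 23.5 kcal/mol. The blind guess of 20.0 kcal/mol for the barrier turned out 3.5 kcal/mol too low. The path started from one initial conformer.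

I write that down and turn to the shape. The three reacting atoms come out with O9-C1-Cl3 at 178° at the transition state.

Next, the bond that breaks. In the reactant I read C1-Cl3 at 1.80 Å at the reactant end of the path. The saddle point has C1-Cl3 of length 2.38 Å at the saddle. The forecast of 2.17 Å for C1-Cl3 was 0.21 Å too short.

I want electrons as well as distances. GFN2-xTB provided both the charges and the Wiberg bond orders. The saddle point shows O9-C1 with a bond order of 0.49 at the saddle point, C1-Cl3 with a bond order of 0.36 and C8-O9 with a bond order of 1.26.

Charge next. The substrate has given up charge at the saddle point, and the chloromethane has taken up charge at the saddle point.

One length remains, that of the new bond. The product has an O9-C1 distance of 1.45 Å in the path's last minimum. The saddle point has O9-C1 at 1.87 Å at the saddle. The forecast of 1.98 Å for O9-C1 proved 0.11 Å too long. The potential approximates ωB97M-V with def2-TZVPD.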